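`C[C:1](C)=[C:6](N)[NH:9][CH:7]=O`

Student: If a paper quotes one barrier for this formyl shift, how does that number depend on the level at which it is evaluated?

Tutor: Look at the four atoms where the bonds change: C1, C6, N9 and C7. At the saddle point these reacting atoms form a ring of four atoms. The starting molecule is `C[C:1](C)=[C:6](N)[NH:9][CH:7]=O`. C1 carries two methyl groups and is doubly bonded to C6. C6 carries an amino group and N9, and N9 holds the formyl carbon C7. The end point is `[H]/[N:9]=[C:6](\N)[C:1](C)(C)[CH:7]=O`. Reading one drawing against the other, the formyl group leaves nitrogen and arrives at carbon: N9-C7 breaks, and C1-C7 forms. Within the same step C6-C1 drops to a single bond and N9-C6 rises to a double bond, so the enamine end of the molecule becomes an amidine with a quaternary carbon beside it.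

The saddle point and the minima on both sides of it were optimised at B3LYP-D3(BJ)/def2-SVP; each other level is then a single point on those structures. Before any number, the convention: energies are given in electronic energy at B3LYP-D3(BJ)/def2-SVP in the gas phase, unless something else is named, and a barrier is counted from the minimum at the reactant end of the path.

What is open now? What does leaving out the dispersion term do to the barrier of this step? What does going to either of the two levels with the triple-zeta basis set do?

I take the levels in the order of their names, beginning with the one that shares its basis set with the optimisation. Set against B3LYP-D3(BJ)/def2-SVP, B3LYP/def2-SVP//B3LYP-D3(BJ)/def2-SVP moves the barrier, counted from the minimum at the reactant end of the path, by 0.3 kcal/mol, which counts as about the same, both in electronic energy in the gas phase. Next comes a level with another functional and another basis set. Set against B3LYP-D3(BJ)/def2-SVP, M06-2X/def2-TZVP//B3LYP-D3(BJ)/def2-SVP raises the barrier, counted from the minimum at the reactant end of the path, by 1.4 kcal/mol, both in electronic energy in the gas phase. The third level uses that same basis set. Set against B3LYP-D3(BJ)/def2-SVP, ωB97M-V/def2-TZVP//B3LYP-D3(BJ)/def2-SVP moves the barrier, counted from the minimum at the reactant end of the path, by 0.1 kcal/mol, which counts as about the same, both in electronic energy in the gas phase.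

How high, then, is the barrier itself at each of these levels? In the same order, with the saddle point and the minima on both sides kept as optimised at B3LYP-D3(BJ)/def2-SVP, the barrier in electronic energy above the minimum at the reactant end of the path in the gas phase comes to 42.3 kcal/mol at B3LYP-D3(BJ)/def2-SVP, 42.6 kcal/mol at B3LYP/def2-SVP, 43.7 kcal/mol at M06-2X/def2-TZVP and 42.3 kcal/mol at ωB97M-V/def2-TZVP.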